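In `C1([C:7]([C@@H]2CC[C@]13CC[C@@H](C(=C)C)[C@]1([C@@]3(OC(=O)CC1)C2)C)=[CH2:3])=O.C[C:1](C)C>>C[C:1](C)([CH2:3][C:7]1C([C@@]23CC[C@H]([C@]4([C@]3(C[C@H]1CC2)OC(CC4)=O)C)C(=C)C)=O)C`, the methylene carbon C3 is double-bonded to C7, C7 carries a ketone carbonyl group, and C1 is the radical centre of the tert-butyl radical, bearing three methyl groups.

In kind, the step is an attack of a carbon radical on the methylene carbon of an alkene that bears a carbonyl group.

Which bonds change? C3-C1 forms and C3-C7 becomes a single bond. In the product the unpaired electron sits on C7, next to the carbonyl group.

How high a barrier and how long a forming bond should one look for? The forecaster reasoned that the tert-butyl radical would be strongly nucleophilic and that the alkene would offer a low-lying acceptor orbital with a large coefficient at C3. It expected charge transfer from radical to alkene to stabilise the transition state. The forecaster judged the step clearly exothermic, since a sigma bond would replace a pi bond and the carbonyl group would stabilise the product radical. It concluded that the transition state should be early and the intrinsic barrier small. The forecaster expected the free energy barrier to exceed the electronic barrier, because the partners would lose soft motions at the saddle point. It reasoned that an early transition state would have a long forming bond.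

What does the saddle point look like? The optimised structure has C3-C1 measuring 2.39 Å at the saddle and C3-C7 at 1.35 Å in the transition state. On either side of that structure the computation returns a C3-C7 separation of 1.33 Å in the path's first minimum and C3-C7 at 1.48 Å at the product end, with C3-C1 measuring 1.55 Å at the product end of the path. As for the forming bond, the blind forecast of 2.40 Å for C3-C1 in the transition state came out 0.01 Å too long.

How high does the barrier lie, and where does the step finish? Behind the energies and structures stands OrbMol v2 (a neural network potential). Gas-phase free energy (298 K and 1 atm, low modes after Grimme) is meant, measured from the two partners' complex. The calculation arrives at a 2.6 kcal/mol barrier. The product radical comes with a -25.0 kcal/mol reaction energy, from start to end of the path. The blind forecast of 6.0 kcal/mol for the barrier ended up 3.4 kcal/mol too high. Only one starting conformer and arrangement of the partners was followed. The potential was built to copy ωB97M-V with def2-TZVPD.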